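In `[CH2:2]=[N+:6]=[N-:8].CCN(C)[C:9]#[N:3]>>CCN(C)[C:9]1=[N:3][N:8]=[N:6][CH2:2]1` the bonds to be made are C2-C9 and N8-N3. The step drawn here, read from left to right, is a 1,3-dipolar cycloaddition of a diazo compound to a nitrile.

Which bonds between the reacting atoms give up order? C2-N6 is a double bond in the diazo compound and drops to a single bond. C9-N3 is the triple bond of the nitrile and becomes a double bond. N6-N8 is drawn as a double bond on both sides of the arrow. No bond breaks as drawn: every pair of atoms bonded on the left stays bonded on the right.

What is each molecule? `[CH2:2]=[N+:6]=[N-:8]` is diazomethane: C2 is a methylene end with two hydrogens, N6 is the middle nitrogen with the formal positive charge, and N8 is the outer nitrogen with the formal negative charge. `CCN(C)[C:9]#[N:3]` is a nitrile in which the cyano carbon C9 bears an amino nitrogen, and that nitrogen carries one ethyl and one methyl group. N3 is the cyano nitrogen and bears no other group.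

Which end of each molecule meets which? C2, the methylene end, joins C9, the carbon that bears the amino group, and the outer nitrogen N8 joins the cyano nitrogen N3. The amino nitrogen and its ethyl and methyl groups change no bond. At the saddle point the reacting atoms form a ring of five atoms.

What is new in the product? `CCN(C)[C:9]1=[N:3][N:8]=[N:6][CH2:2]1` holds a five-membered ring of three nitrogens and two carbons, closed by the two new bonds. C2 is now a ring methylene, C9 is a ring carbon with the amino group on it, and the formal charges on N6 and N8 are gone.

Counted from the separated molecules: electronic energies, gas phase, geometries from B3LYP-D3(BJ)/def2-SVP throughout. This step's barrier reads 18.1 kcal/mol at B3LYP-D3(BJ)/def2-SVP and 21.1 kcal/mol at ωB97M-V/def2-TZVP, a move by +3.0 kcal/mol. The 47 steps of its class computed alike show +3.5 kcal/mol in the median for that change, eight of ten between +2.8 kcal/mol and +7.6 kcal/mol: this step lies inside that span. A next step of this class computed alike: its barrier at B3LYP-D3(BJ)/def2-SVP plus the class's median, give or take 4.1 kcal/mol, is what to expect at ωB97M-V/def2-TZVP: it held in eight of ten or more of these steps. On this step itself 18.1 kcal/mol with the median added gives 21.6 kcal/mol, 0.5 kcal/mol from the 21.1 kcal/mol at ωB97M-V/def2-TZVP: within that allowance; with nothing added the two barriers lie 3.0 kcal/mol apart; this step is itself among the 47 steps counted.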